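Let me start with what is drawn. The diene `[CH2:2]=[CH:8]/[CH:5]=[CH:4]/OC` carries a methoxy group on C4. The diene `[CH2:2]=[CH:8]/[CH:5]=[CH:4]/OC(C)=O` carries an acetoxy group on that same carbon. The partner in both reactions is `[CH2:1]=[CH:9]C(=O)OC`, with its ester group on C9. Two bonds form: C2-C1 and C4-C9. C8-C5 rises to a double bond, while C5-C4, C2-C8 and C1-C9 each drop to a single bond. The reacting atoms form a ring of six at the transition state, which in both members is endo, with the carbonyl of the ester group on C9 s-cis to the C1-C9 double bond. I fix the one change: the group on C4, an atom that gains a bond.

What would one guess from the structures alone? The forecaster reasoned that an oxygen on C4 would push electron density through its lone pair into the diene and toward the alkene. It reasoned that a methoxy oxygen would donate strongly. The forecaster reasoned that an acetoxy oxygen would be a poorer donor, because its lone pair would be partly tied up with the neighbouring carbonyl. The forecaster expected electronics to decide between the two. The forecaster expected the methoxy member to have the lower barrier, by a gap typical of swapping a strong donor for a weak one.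

What follows is electronic energy at ωB97M-V/def2-TZVP on geometries from B3LYP-D3(BJ)/def2-SVP in the gas phase wherever nothing else is named, with each barrier counted from the separated molecules. The blind forecast that the methoxy member would have the lower barrier does not hold: the barrier in electronic energy above the separated molecules at ωB97M-V/def2-TZVP//B3LYP-D3(BJ)/def2-SVP in the gas phase for the methoxy member, 16.1 kcal/mol, is higher than that for the acetoxy member, 13.4 kcal/mol. On the size of the gap, the blind forecast of 3.0 kcal/mol for the gap by which the methoxy member would lie below the other, both barriers taken in electronic energy above the separated molecules at ωB97M-V/def2-TZVP//B3LYP-D3(BJ)/def2-SVP in the gas phase, came out 5.7 kcal/mol too large.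

Now I set the two members side by side. The barrier in electronic energy above the separated molecules at ωB97M-V/def2-TZVP//B3LYP-D3(BJ)/def2-SVP in the gas phase of the acetoxy member lies 2.7 kcal/mol below that of the methoxy member. I want one more look at the barriers. The barrier in electronic energy above the separated molecules at B3LYP-D3(BJ)/def2-SVP in the gas phase for the acetoxy member, 5.5 kcal/mol, is lower than that for the methoxy member, 8.6 kcal/mol.

I commit to that and turn to the transition states. By bond order is meant the Wiberg bond order in the IAO basis, by charge the IAO charge, at B3LYP-D3(BJ)/def2-SVP. The changed group sits on C4. I ask about C4-C9 now. C4-C9 at the transition state of the acetoxy member, 2.49 Å, is shorter than that bond at the transition state of the methoxy member, 2.56 Å. Then I take the other new bond, C2-C1. C2-C1 at the transition state of the acetoxy member, 2.08 Å, is longer than that bond at the transition state of the methoxy member, 2.02 Å.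

How does each member divide its progress between the two bonds? C2-C1 is further along than C4-C9 at the transition state of the methoxy member, and at the transition state of the acetoxy member, C4-C9 is less advanced than C2-C1. Where on the path do the saddle points sit? The transition state is early in both members.

Next I look at the charges on the reacting atoms, beginning with the carbon that bears the group. The charge on C4 at the transition state of the methoxy member, 0.11 e, is more positive than that at the transition state of the acetoxy member, 0.07 e. At its partner I find -0.24 e on C9 at the transition state of the methoxy member, beside -0.22 e on C9 at the transition state of the acetoxy member. I check the other end of the diene and the alkene as well. The two members are about the same in the charge on C2 and the charge on C1, all at the transition state.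

Where does the step end? The reaction energy in electronic energy between the separate, relaxed molecules of the two sides at ωB97M-V/def2-TZVP//B3LYP-D3(BJ)/def2-SVP in the gas phase for the acetoxy member, -48.1 kcal/mol, is lower than that for the methoxy member, -42.1 kcal/mol.

One question remains for me. Does the C4-C9 distance at the transition state go with the barrier in this pair?

In this pair the lower barrier in electronic energy above the separated molecules at ωB97M-V/def2-TZVP//B3LYP-D3(BJ)/def2-SVP in the gas phase goes with the shorter C4-C9 distance at the transition state.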